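`CC[C@H:1]([CH:7]=[CH2:6])[N+:8](C)(C)[O-:9]>>CC/[CH:1]=[CH:7]/[CH2:6][O:9][N:8](C)C`

`COC(OC)[C@H:1]([CH:7]=[CH2:6])[N+:8](C)(C)[O-:9]>>COC(OC)/[CH:1]=[CH:7]/[CH2:6][O:9][N:8](C)C`

The two reactions drawn here belong to one class: read from left to right, each is a [2,3]-Meisenheimer rearrangement of an allylic amine oxide.

The two structures differ at one position: the group on C1 is an ethyl group in the ethyl member and a dimethoxymethyl group, a carbon bearing two methoxy groups and a hydrogen, in the dimethoxymethyl member. The rest of the two reactants is identical. Each reactant is a tertiary amine oxide: N8 is bonded to two methyl groups, to C1 and to O9, with a positive formal charge on N8 and a negative formal charge on O9. C1 is a stereocentre bearing a hydrogen, the varied group, N8 and a vinyl group, whose inner carbon is C7 and whose terminal methylene carbon is C6. In both members the C6-O9 bond forms and the C1-N8 bond breaks, while C6-C7 drops to a single bond and C7-C1 rises to a double bond. The varied group is attached directly to C1, an atom of the breaking bond, and stays attached there in the product. Each product is an open chain in which O9 links C6 to N8, N8 keeps its two methyl groups, neither atom carries a formal charge, and the alkene is drawn trans.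

A barrier means, for both members, the height above the reactant at its lowest located minimum; gaps of 1.0 kcal/mol or less are left uncalled; one set of geometries, from B3LYP-D3(BJ)/def2-SVP, serves both kinds of energy, and the harmonic frequencies come from there too; all barriers here come from one level, B3LYP-D3(BJ)/def2-SVP, in the gas phase; for the free energies every molecule counts as an ideal gas at 1 atm and 298.15 K.

In electronic energy the barrier is 10.6 kcal/mol for the ethyl member and 8.9 kcal/mol for the dimethoxymethyl member: the two lie 1.7 kcal/mol apart, and the dimethoxymethyl member has the lower barrier.

The barriers in free energy are 9.5 kcal/mol for the ethyl member and 8.6 kcal/mol for the dimethoxymethyl member: 0.9 kcal/mol apart, and so too close to call.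

The change from electronic energy to free energy moves the ethyl member's barrier by -1.1 kcal/mol and the dimethoxymethyl member's by -0.3 kcal/mol; the gap, the dimethoxymethyl member's barrier less the ethyl member's, goes from -1.7 kcal/mol to -0.9 kcal/mol: a move of 0.8 kcal/mol.

Over 196 counted pairs, made of 103 reactions of this class, the sizes of the moves have these medians: 1.2 kcal/mol for a barrier, 0.6 kcal/mol for a gap; for eight of ten gaps the move is 1.0 kcal/mol or less; of the 110 pairs whose gap is called in electronic energy, the order in free energy is the same in 94, the reverse in none and too close to call in 16; the class's count takes in this pair too.

With a further pair of the class in view, the gap in free energy is usually found within 1.0 kcal/mol of the gap in electronic energy; a barrier by itself moves by 1.2 kcal/mol in the median, at least twice as far as a gap (0.6 kcal/mol); the 1.0 kcal/mol comes from the spread of the gaps' moves and says nothing of the error of the harmonic treatment.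

With 0.8 kcal/mol, the move of this pair's gap lies within the allowance of 1.0 kcal/mol; and the order that is called in electronic energy cannot be called in free energy.

How often such an estimate holds was counted on some computed cases of the class; for further cases it may hold less often.

Outside that comparison, on the same geometries, the more reliable ωB97M-V/def2-TZVP gives electronic barriers of 21.1 kcal/mol for the ethyl member and 19.9 kcal/mol for the dimethoxymethyl member.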